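Look at the reacting atoms as drawn, class: a methyl group sits on a ring nitrogen, and a hydroxymethyl group sits on the ring carbon next to that nitrogen: `OC[C@@H:9]1C[N:7]1[CH3:3]>>OC[C:9]1=[N+:7]([CH2-:3])C1.[H][H]`. A class here gathers steps in which the same bonds change; in this step a hydrogen-hydrogen bond forms, two carbon-hydrogen bonds break and a carbon-nitrogen single bond becomes a double bond; its fellow members are steps that start from one molecule, from two public data sets, recomputed here. For the class it counts which bonds change and which of them share an atom, nothing else in the molecule; no member has more than 7 non-hydrogen atoms. What is the reactant? You have an aziridine, a three-membered ring of two carbons and one nitrogen, with a hydroxyl group at the end of its side chain. Which atoms carry the reaction? N7 bears the methyl carbon C3, and H3 is one of the hydrogens on C3. C9 is the ring carbon bonded to N7; it bears H9 as its one hydrogen, and the hydroxymethyl group as well. The third ring atom is an unlabelled methylene, bonded to both N7 and C9. Which bonds change? C3-H3 breaks and C9-H9 breaks, and H3-H9 forms as a new bond. Notice where the two carbons stand: C3 and C9 are both bonded to N7, with the nitrogen between them. What do you get? Two molecules: molecular hydrogen, and a ring with a carbon-nitrogen double bond, drawn from C9 to N7. N7 now bears a formal positive charge, and C3, a methylene end, bears a formal negative charge. One level throughout, B3LYP-D3(BJ)/def2-SVP, geometries and harmonic frequencies included; 298.15 K, an ideal gas at 1 atm; in this class one molecule passes through the saddle point; each barrier is taken from the minimum at the reactant end of the path. To reach a free energy of activation the electronic barrier is corrected for zero-point energy, for thermal enthalpy and, through minus the temperature times its change, for entropy. In free energy the barrier of this step reads 77.7 kcal/mol, in electronic energy 84.4 kcal/mol: they differ by the correction, -6.7 kcal/mol. Taken alone the entropy term amounts to -0.6 kcal/mol; with one molecule, translation is kept and rotation nearly so, and what changes is vibration. 40 steps of the class are counted: their median correction is -5.8 kcal/mol, and four of five run from -6.7 kcal/mol to -4.6 kcal/mol; this step's correction lies at the lower end of that range. With 5.8 kcal/mol taken off, the electronic barrier met the barrier in free energy within 1.2 kcal/mol in at least four of five counted steps; the same serves for a further step of the class. For this step the median correction gives 78.6 kcal/mol, the computed barrier 77.7 kcal/mol: a gap of 0.9 kcal/mol, inside the margin.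

How often such an estimate holds was counted on some computed cases of the class; for further cases it may hold less often.

B3LYP-D3(BJ)/def2-SVP puts this step's electronic barrier too low: on the same geometries ωB97M-V/def2-TZVP gives 92.3 kcal/mol.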